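`COC(OC)[C@H:8]([CH:2]=[CH2:4])[N+:1](C)(C)[O-:6]>>COC(OC)/[CH:8]=[CH:2]\[CH2:4][O:6][N:1](C)C`

`C[N+:1](C)([C@@H:8](c1ccc(Br)cc1)[CH:2]=[CH2:4])[O-:6]>>C[N:1](C)[O:6][CH2:4]/[CH:2]=[CH:8]\c1ccc(Br)cc1`

The two reactions shown share their class: either one, taken from left to right as drawn, is a [2,3]-Meisenheimer rearrangement of an allylic amine oxide.

One group is all that differs: C8 carries a dimethoxymethyl group in the dimethoxymethyl member and a 4-bromophenyl group in the 4-bromophenyl member. Each left-hand side is a single amine oxide. N1 has a formal positive charge and holds two methyl groups, O6 with a formal negative charge, and C8. C8 also bears a hydrogen and the vinyl unit, C2 double-bonded to the terminal methylene C4. Each right-hand side is a single uncharged molecule: the dimethylamino nitrogen N1 on O6, O6 on the methylene C4, C4 on C2, and C2 double-bonded to C8, which holds the changed group and a hydrogen.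

Both reactions change the same bonds. C4-O6 forms. C8-N1 breaks. C2-C8 rises to a double bond. C4-C2 drops to a single bond. The formal charges on N1 and O6 are gone. The changed group sits directly on C8 on both sides, an atom whose bonds change: on the left-hand side C8 is the carbon bound to N1 and C2, and on the right-hand side it is the alkene carbon bound to C2, with N1 gone from it.

Right-hand side less left-hand side, taken between the reactant and the product, each at its lowest located minimum: that is either member's reaction energy; reactants and products keep the structures optimised at B3LYP-D3(BJ)/def2-SVP, at whichever level their energy is computed; lower means more negative or less positive, and a lower member is named only where the two differ by more than 1.0 kcal/mol; the four reaction energies are electronic energies, computed for the gas phase.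

Taken at B3LYP/def2-SVP, the reaction energy is -18.8 kcal/mol in the dimethoxymethyl member's case and -21.0 kcal/mol in the 4-bromophenyl member's: a difference of 2.2 kcal/mol, and the 4-bromophenyl member lies lower.

The reaction energies at B3LYP-D3(BJ)/def2-SVP are -16.1 kcal/mol (the dimethoxymethyl member) and -16.8 kcal/mol (the 4-bromophenyl member), 0.7 kcal/mol from each other: no lower member is named.

On paper, the 4-bromophenyl member's reaction forwards and the dimethoxymethyl member's backwards add up to an exchange, whose energy is the 4-bromophenyl member's reaction energy less the dimethoxymethyl member's.

Putting B3LYP-D3(BJ)/def2-SVP in place of B3LYP/def2-SVP shifts the dimethoxymethyl member's reaction energy by +2.7 kcal/mol and the 4-bromophenyl member's by +4.2 kcal/mol; that takes the difference from -2.2 kcal/mol to -0.7 kcal/mol: a change of 1.5 kcal/mol.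

Within the class (128 counted pairs from 81 reactions), a reaction energy shifts by 2.2 kcal/mol in the median, a difference by 0.6 kcal/mol (sizes only); eight in ten differences change by 1.2 kcal/mol at most; 86 pairs can be ranked at B3LYP/def2-SVP, and at B3LYP-D3(BJ)/def2-SVP the ranking is unchanged in 72, reversed in none and lost, as too close, in 14; this pair is one of the pairs counted for the class.

On a further pair from this class, the difference at B3LYP/def2-SVP serves as the estimate at B3LYP-D3(BJ)/def2-SVP, to within 1.2 kcal/mol eight times out of ten; the ranking is kept in 72 of 86 ranked pairs; for a single reaction energy the median shift is 2.2 kcal/mol: at least twice a difference's 0.6 kcal/mol; the accuracy of either level is not what these counts test.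

Held against that rule, this pair's difference changes by 1.5 kcal/mol, outside the rule's 1.2 kcal/mol; at B3LYP/def2-SVP the lower reaction energy belongs to the 4-bromophenyl member; at B3LYP-D3(BJ)/def2-SVP the call is too close.

How often such an estimate holds was counted on some computed cases of the class; for further cases it may hold less often.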